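`O=[C:1]=[CH:5]Br.CC(C)OC[CH:3]=[O:6]`

Two bonds have to be made, C5-C3 and C1-O6, and no bond breaks outright: C5-C1 drops to a single bond, and C3-O6 drops to a single bond. The whole change is written `O=[C:1]=[CH:5]Br.CC(C)OC[CH:3]=[O:6]>>CC(C)OC[C@H:3]1[C@H:5](Br)[C:1](=O)[O:6]1`.

One partner is bromoketene, `O=[C:1]=[CH:5]Br`. Its C1 is the central carbon of the chain, with a double bond to an unlabelled oxygen on one side and a double bond to C5 on the other. C5 is the end carbon and carries one hydrogen and the bromine. The other partner is isopropoxyacetaldehyde, `CC(C)OC[CH:3]=[O:6]`. Its formyl group consists of C3, which carries one hydrogen, and the doubly bound O6. Next to the formyl group stands a methylene carbon, and that methylene is tied through an ether oxygen to an isopropyl group.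

The product is `CC(C)OC[C@H:3]1[C@H:5](Br)[C:1](=O)[O:6]1`, and it holds a four-membered ring of three carbons and one oxygen. The ring atoms are C1, C5, C3 and O6. C1 keeps its unlabelled oxygen as a carbonyl oxygen, and O6 is now the ring oxygen, so the ring is a cyclic ester with C1 as its carbonyl carbon. The bromine stays on C5 along with its hydrogen. The methylene with its isopropyl ether stays on C3 along with its hydrogen, now as a side chain on the ring. The bromine and the side chain therefore stand on neighbouring ring carbons. Both of these carbons are stereocentres in the product, and the structure is drawn with a defined configuration at each. Every atom of the two partners is found in the product.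

As drawn, this reaction is a [2+2] cycloaddition of a ketene with a carbonyl compound to a beta-lactone; a card of that class is counted over 30 such reactions that we have computed ourselves, each with a path that joins its two ends; all of them pair a monosubstituted ketene with an aliphatic aldehyde, vary in the group on the ketene's end carbon and in the group on the methylene carbon beside the formyl group, and have a halogen and a group bound through O, N, S or Se as their varied groups. The level is ωB97M-V/def2-TZVP//B3LYP-D3(BJ)/def2-SVP in the gas phase, the energies are electronic, and a barrier counts from the separated molecules. The card's barriers have a median of 16.5 kcal/mol; eight of ten lie between 10.9 kcal/mol and 19.7 kcal/mol. How far such an estimate carries, the members show: left out in turn and given the median of the others, they are missed by 3.2 kcal/mol on the mean; for 40% of them the estimate lies within two kcal/mol. Made without this reaction, the estimate is 16.2 kcal/mol. The barrier from the calculation itself is 16.7 kcal/mol. That lies inside the span of the card's middle eight tenths. The estimate missed by 0.5 kcal/mol, too low; that is smaller than the card's mean error of 3.2 kcal/mol. At the saddle point, for C5-C3 the card's middle eight tenths run from 2.22 Å to 2.50 Å, the card's estimate is 2.35 Å, the calculated length 2.33 Å; for C1-O6 the card's middle eight tenths run from 1.63 Å to 1.90 Å, the card's estimate is 1.79 Å, the calculated length 1.77 Å. By how far its bonds have changed, this is an early transition state.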